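`N#Cc1ccc([C:8]2=[CH:7][CH2:3][S:5][CH:2]=[CH:1]2)cc1`

The bonds to be made and broken run along the labelled atoms S5, C3, C7, C8, C1 and C2 in this reaction: `N#Cc1ccc([C:8]2=[CH:7][CH2:3][S:5][CH:2]=[CH:1]2)cc1>>N#Cc1ccc(/[C:8]([CH:7]=[CH2:3])=[CH:1]/[CH:2]=[S:5])cc1`. The step drawn here, read from left to right, is a six-electron ring opening of a 2H-thiopyran, in which the bond from sulfur to the saturated ring carbon breaks, to an open-chain thiocarbonyl compound with a cis middle double bond. The left-hand molecule is a six-membered ring made of C8, C7, C3, S5, C2 and C1. Its ring double bonds are C7-C8 and C1-C2, and sulfur stands between C3 and C2. C3 carries two hydrogens, C7, C1 and C2 carry one each, and C8 carries none: it bears a benzene ring with a cyano group para to C8. The right-hand molecule has no such ring: it is an open chain that runs from C3 through C7, C8, C1 and C2 to S5, with the cyanophenyl group as a branch at C8. S5-C3 breaks, which leaves S5 bonded to C2 alone and C3 bonded to C7 alone among the heavy atoms. S5-C2 rises to a double bond, giving the thiocarbonyl end of the chain. C3-C7 rises to a double bond, giving a methylene end at C3. C8-C1 rises to a double bond in the middle of the chain. C7-C8 drops to a single bond, and C1-C2 drops to a single bond. By reaction energy is meant the difference between the reactant and the product, each at its lowest located minimum; the comparison is of electronic energies in the gas phase; the two levels differ in how the energy is computed, not in the structures: the geometries are those of B3LYP-D3(BJ)/def2-SVP. The reaction energy of this step is 15.3 kcal/mol at B3LYP-D3(BJ)/def2-SVP, 20.4 kcal/mol at ωB97M-V/def2-TZVP, a shift of +5.1 kcal/mol. Within the class, over 290 counted steps, the same change of level shifts the reaction energy by +5.6 kcal/mol in the median, by +3.8 kcal/mol to +7.0 kcal/mol in eight of ten; this step, one of those counted, lies inside that span. As to a further step of the class, add 5.6 kcal/mol to the value at B3LYP-D3(BJ)/def2-SVP, and the result estimates that step's reaction energy at ωB97M-V/def2-TZVP, usually to within 1.8 kcal/mol, that span's farthest reach from its median; such a margin covers the move from one level to the other and says nothing of the error left at the second. Worked on this step, 15.3 kcal/mol plus 5.6 kcal/mol makes 20.9 kcal/mol; at ωB97M-V/def2-TZVP the calculation gives 20.4 kcal/mol; the two values lie 0.5 kcal/mol apart, inside the margin.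

How often such an estimate holds was counted on some computed cases of the class; for further cases it may hold less often.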